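I start with what the forecaster could see. It had the two drawn structures, `[H]/N=C(/C)[C:7](=O)[C:2]#[N:6]` and `[H]/N=C(/C)C(=O)[N+]#[C-]`, the list of bonds that change, and the method. It had no energy, no length and no bond order from the calculation.

I read the structures myself. C7 is the carbonyl carbon. On one side it carries the imine carbon with its methyl group. On the other side it carries the cyano group through C2. In the product the same carbonyl carbon is attached through N6, and C2 is the terminal atom with a formal negative charge. So C7-N6 forms. And C7-C2 breaks. C2 and N6 stay joined throughout. The three reacting atoms can only make a ring of three at the saddle point.

Now the forecaster's line of thought. The forecaster pictured C7 bridging C2 and N6 while it slides from one end of the cyano group to the other. It reasoned that a shift of this kind should cost a great deal of energy. The forecaster argued that the carbonyl carbon has a low empty orbital which could take up density from the cyano group in the bridged arrangement. The barrier was therefore expected to come out somewhat under that of an alkyl migration. The forecaster judged the isocyanide end to be the less stable one, so that the saddle point should lie late. From that it inferred that the new bond to nitrogen should already be the shorter of the two at the top, and that the old bond to carbon should be stretched well past a single bond.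

I go to the geometry, bond by bond. I take the bond that closes. The optimised saddle point has C7-N6 at 1.90 Å at the transition state, against C7-N6 at 1.41 Å at the product end of the path. The blind forecast of 1.78 Å for C7-N6 at the transition state is 0.12 Å shorter than the calculated value and counts as a hit.

Then the bond that opens. It starts with C7-C2 at 1.49 Å at the reactant end of the path, and the top of the path shows C7-C2 at 1.91 Å at the transition state. For this distance, the forecast of 1.88 Å for C7-C2 is 0.03 Å shorter than the calculated value and counts as a hit.

Lengths are one measure. I want bond orders as well, and a convention goes with them: bond orders are Wiberg bond orders in the IAO basis and charges are IAO charges, at B3LYP-D3(BJ)/def2-SVP. At the saddle point I find a C7-N6 bond order of 0.36 at the transition state and a C7-C2 bond order of 0.40. The cyano link itself keeps a C2-N6 bond order of 2.50. How far along is each bond? C7-N6 has covered 35% of the way to its product bond order. C7-C2 has covered 61% of the way to its product bond order. And on average the two forming and breaking bonds stand at 48% of their change in bond order. On the place of the saddle point along the path, the blind forecast that the transition state would be late does not hold: the saddle point is central.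

I check the shape of the path as well. The path runs in one stage.

What remains is the height. A convention again: barriers are counted from the minimum at the reactant end of the path; unless something else is named they are given in electronic energy, in the gas phase, at ωB97M-V/def2-TZVP//B3LYP-D3(BJ)/def2-SVP. The ends of the path are separated by an 11.1 kcal/mol reaction energy in electronic energy between the minima at the two ends of the path at ωB97M-V/def2-TZVP//B3LYP-D3(BJ)/def2-SVP in the gas phase. The climb from the acyl cyanide comes out as a 41.5 kcal/mol barrier in electronic energy above the minimum at the reactant end of the path at ωB97M-V/def2-TZVP//B3LYP-D3(BJ)/def2-SVP in the gas phase. Against that number, the blind forecast of 50.0 kcal/mol for the barrier in electronic energy above the minimum at the reactant end of the path at ωB97M-V/def2-TZVP//B3LYP-D3(BJ)/def2-SVP in the gas phase lies 8.5 kcal/mol over the calculated value.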